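Two bonds have to be made in `C/[N:1]=[N+:5](\C)[N-:3]c1ccc(F)cc1.Br[C:4]#[CH:2]>>C[N:1]1[N:5](C)[N:3](c2ccc(F)cc2)[CH:2]=[C:4]1Br`: N1-C4 and N3-C2. What has to be broken? As drawn, nothing outright. N1-N5 drops to a single bond, and C4-C2, triple on the left, stands double on the right. Read off the structures, the bromine stays on C4, the hydrogen stays on C2, the fluorophenyl group stays on N3, and N1 and N5 each keep one methyl group. The formal charges on N5 and N3 are gone on the right, and the product holds a five-membered ring of N1, N5, N3, C2 and C4.

As drawn, from left to right, this step is a 1,3-dipolar cycloaddition of an azimine to an alkyne.

What has to be known next is the point that separates the two sides. The calculation locates a saddle point, and there the reacting atoms form a ring of five atoms. That saddle point and the minima on both sides were optimised at B3LYP-D3(BJ)/def2-SVP, and every other level here is a single point on those geometries. Two questions stay open. How high does the saddle point stand above the starting molecules? And how much does that number depend on the level at which the energy is taken?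

For the height, one level has to come first, and what follows is electronic energy at B3LYP-D3(BJ)/def2-SVP in the gas phase wherever nothing else is named, with each barrier counted from the separated molecules. The calculation gives an 11.4 kcal/mol barrier in electronic energy above the separated molecules at B3LYP-D3(BJ)/def2-SVP in the gas phase. That is one level's answer, so what do the others give? A single point brings a 10.6 kcal/mol barrier in electronic energy above the separated molecules at PBE0-D3(BJ)/def2-SVP//B3LYP-D3(BJ)/def2-SVP in the gas phase. Another yields a 14.6 kcal/mol barrier in electronic energy above the separated molecules at ωB97X-D/def2-SVP//B3LYP-D3(BJ)/def2-SVP in the gas phase. The next entry changes only the basis set and yields an 18.5 kcal/mol barrier in electronic energy above the separated molecules at ωB97X-D/def2-TZVP//B3LYP-D3(BJ)/def2-SVP in the gas phase. The remaining level gives a 12.4 kcal/mol barrier in electronic energy above the separated molecules at M06-2X/6-31G(d)//B3LYP-D3(BJ)/def2-SVP in the gas phase.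

The other end of the step needs the same questioning: what lies between the relaxed molecules of the two sides? The starting point is a reaction energy of -59.9 kcal/mol in electronic energy between the separate, relaxed molecules of the two sides at B3LYP-D3(BJ)/def2-SVP in the gas phase. In the same order of levels, the calculation has a reaction energy of -67.9 kcal/mol in electronic energy between the separate, relaxed molecules of the two sides at PBE0-D3(BJ)/def2-SVP//B3LYP-D3(BJ)/def2-SVP in the gas phase. Then comes a reaction energy of -66.6 kcal/mol in electronic energy between the separate, relaxed molecules of the two sides at ωB97X-D/def2-SVP//B3LYP-D3(BJ)/def2-SVP in the gas phase. The next entry is a reaction energy of -59.2 kcal/mol in electronic energy between the separate, relaxed molecules of the two sides at ωB97X-D/def2-TZVP//B3LYP-D3(BJ)/def2-SVP in the gas phase. The remaining level has a reaction energy of -64.6 kcal/mol in electronic energy between the separate, relaxed molecules of the two sides at M06-2X/6-31G(d)//B3LYP-D3(BJ)/def2-SVP in the gas phase.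

That leaves the second question, asked of the barrier alone: how far does each level stand from the level of the geometry? Going from B3LYP-D3(BJ)/def2-SVP to PBE0-D3(BJ)/def2-SVP//B3LYP-D3(BJ)/def2-SVP, in electronic energy in the gas phase, moves the barrier, counted from the separated molecules, by 0.8 kcal/mol, which counts as about the same. Next, going from B3LYP-D3(BJ)/def2-SVP to ωB97X-D/def2-SVP//B3LYP-D3(BJ)/def2-SVP, in electronic energy in the gas phase, raises the barrier, counted from the separated molecules, by 3.2 kcal/mol. With the basis set changed as well, going from B3LYP-D3(BJ)/def2-SVP to ωB97X-D/def2-TZVP//B3LYP-D3(BJ)/def2-SVP, in electronic energy in the gas phase, raises the barrier, counted from the separated molecules, by 7.1 kcal/mol. Finally, going from B3LYP-D3(BJ)/def2-SVP to M06-2X/6-31G(d)//B3LYP-D3(BJ)/def2-SVP, in electronic energy in the gas phase, moves the barrier, counted from the separated molecules, by 1.0 kcal/mol, which counts as about the same.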